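`COC(=O)c1ccc([C@@H:6]2[CH:7]=[CH:5][CH2:1][S@@:3](=O)[O:2]2)cc1`

The reactant is a six-membered ring in which sulfur and oxygen stand side by side. C6 carries a hydrogen, the ring oxygen O2 and a benzene ring whose para position bears the methyl ester group. From C6 the ring runs on to C7, which is joined by a double bond to C5. C5 is joined to C1, a methylene carbon bonded to S3. S3 holds two oxygens: O2, inside the ring, and another oxygen outside it, drawn with a double bond. The heteroatom pair S3 and O2 is thus flanked by a methylene carbon on the sulfur side and by the aryl-bearing carbon on the oxygen side.

The step as drawn is `COC(=O)c1ccc([C@@H:6]2[CH:7]=[CH:5][CH2:1][S@@:3](=O)[O:2]2)cc1>>COC(=O)c1ccc(/[CH:6]=[CH:7]\[CH:5]=[CH2:1])cc1.O=[S:3]=[O:2]`. As drawn, from left to right, this step is a retro-hetero-Diels-Alder loss of sulfur dioxide from a sultine to a diene.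

Two bonds break in the drawing, C1-S3 and C6-O2. The ring therefore gives up S3 and O2 as one small molecule that keeps both oxygens, and C1, C5, C7 and C6 remain as an open chain with the aryl group on C6. In that chain C1-C5 rises to a double bond, C7-C6 rises to a double bond and C5-C7 drops to a single bond. In the departing molecule O2-S3 rises to a double bond.

Two conventions apply from here on. Barriers are counted from the minimum at the reactant end of the path; unless something else is named they are given in electronic energy, in the gas phase, at B3LYP-D3(BJ)/def2-SVP. The bond orders are of Wiberg's kind, in the IAO basis.

The atoms to look at along the path are C1 and C6, the two carbons that hold the sulfur and oxygen in the ring. On the computed path, 25% into the stretch of the path in which the bonds change, the electronic energy at B3LYP-D3(BJ)/def2-SVP in the gas phase stands at 13.9 kcal/mol above the minimum at the reactant end of the path; C1-S3 is 2.06 Å long (bond order 0.65), C6-O2 is 1.71 Å long (0.70).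

Where does the transition state lie? In the calculation, the transition state comes at 46% of the stretch of the path in which the bonds change. Judged by how far the bond changes have come, the transition state is central. Along the path the bonds change in one stage. At the transition state the reacting atoms form a ring of six atoms, and its shape is endo.

How high is the climb from the sultine? The calculation gives a barrier of 20.2 kcal/mol in electronic energy above the minimum at the reactant end of the path at B3LYP-D3(BJ)/def2-SVP in the gas phase. Beside it stands a barrier of 26.0 kcal/mol in electronic energy above the minimum at the reactant end of the path at ωB97M-V/def2-TZVP//B3LYP-D3(BJ)/def2-SVP in the gas phase.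

C1 and C6 are then the atoms to look at again, with S3 and O2 as their partners. Then, on the computed path, 74% into the stretch of the path in which the bonds change, the electronic energy at B3LYP-D3(BJ)/def2-SVP in the gas phase stands at 15.0 kcal/mol above the minimum at the reactant end of the path; C1-S3 is 2.51 Å long (bond order 0.18), C6-O2 is 2.36 Å long (0.10). The point at 74% of that stretch is not the path's end: its energy stands 7.1 kcal/mol above the minimum at the product end of the path. The computed path has a reaction energy in electronic energy between the minima at the two ends of the path at B3LYP-D3(BJ)/def2-SVP in the gas phase that comes to 7.9 kcal/mol.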